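The 1,3-dioxolan-2-yl member: `CO[C:8]1=[N:6][C@H:5](C2OCCO2)[CH2:9]1>>CO[C:8](/[N:6]=[CH:5]/C1OCCO1)=[CH2:9]`

The chloro member: `CO[C:8]1=[N:6][C@@H:5](Cl)[CH2:9]1>>CO[C:8](/[N:6]=[CH:5]/Cl)=[CH2:9]`

As drawn, from left to right, either reaction is a four-electron ring opening of a 1-azetine.

Same in both: a four-membered ring of C8, N6, C5 and C9, with a methoxy group on C8. C8 and N6 share the ring's double bond; C9 is a methylene, bonded to C8 and C5; C5 carries one hydrogen and the group that varies. The bond changes are alike in the two reactions. C5-C9 breaks and the ring opens; no new bond forms between separate atoms. In the same step C9-C8 rises to a double bond, N6-C5 rises to a double bond, and C8-N6 drops to a single bond.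

The changed group stands on C5, directly on an atom of the breaking bond. In the 1,3-dioxolan-2-yl member it is a saturated five-membered ring with two oxygens, joined to C5 through the ring carbon between those oxygens. In the chloro member it is a single chlorine atom. Each product is an open chain running C9, C8, N6, C5: a methylene end at C9, the methoxy group still on C8, and at the other end C5 with its one hydrogen and the varied group.

For either member a barrier is the height above the reactant at its lowest located minimum; electronic energy and the gas phase apply to every barrier here; at 1.0 kcal/mol or less a gap counts as too close to call; no structure is optimised anew for either level: the geometries are those of B3LYP-D3(BJ)/def2-SVP.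

The 1,3-dioxolan-2-yl member's barrier stands at 38.1 kcal/mol and the chloro member's at 31.7 kcal/mol at B3LYP-D3(BJ)/def2-SVP; between the two lies a gap of 6.4 kcal/mol, the chloro member being the lower.

At B3LYP-D3(BJ)/def2-TZVP, the 1,3-dioxolan-2-yl member has a barrier of 36.0 kcal/mol and the chloro member one of 31.4 kcal/mol; between the two lies a gap of 4.6 kcal/mol, the chloro member being the lower.

From B3LYP-D3(BJ)/def2-SVP to B3LYP-D3(BJ)/def2-TZVP the 1,3-dioxolan-2-yl member's barrier moves by -2.1 kcal/mol and the chloro member's by -0.3 kcal/mol; the gap between the two, counted as the chloro member's barrier less the 1,3-dioxolan-2-yl member's, changes from -6.4 kcal/mol to -4.6 kcal/mol, by 1.8 kcal/mol.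

Among 399 counted pairs that 336 reactions of the class form, the median size of a barrier's move is 1.3 kcal/mol, that of a gap's move 0.3 kcal/mol; 1.0 kcal/mol or less is the move of eight gaps in ten; of the 266 pairs whose gap is called at B3LYP-D3(BJ)/def2-SVP, the order at B3LYP-D3(BJ)/def2-TZVP is the same in 243, the reverse in none and too close to call in 23; this pair is among those counted.

As for a further pair of this class, the gap at B3LYP-D3(BJ)/def2-TZVP is estimated as the gap at B3LYP-D3(BJ)/def2-SVP, plus or minus 1.0 kcal/mol in eight cases of ten; a single barrier is another matter: its median move, 1.3 kcal/mol, is at least twice the gap's, 0.3 kcal/mol; the 1.0 kcal/mol comes from the spread of the gaps' moves and says nothing of the error of either level.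

Here the gap moves by 1.8 kcal/mol, which is beyond the allowance of 1.0 kcal/mol; the order of the two holds, with the chloro member the lower at B3LYP-D3(BJ)/def2-SVP as at B3LYP-D3(BJ)/def2-TZVP.

How often such an estimate holds was counted on some computed cases of the class; for further cases it may hold less often.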